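`CC(=O)OC[C:2](/[CH:8]=[CH:7]/COC[CH:3]=[CH2:6])=[CH2:9]`

Two new bonds, C7-C3 and C9-C6, form here, and no bond breaks outright: `CC(=O)OC[C:2](/[CH:8]=[CH:7]/COC[CH:3]=[CH2:6])=[CH2:9]>>CC(=O)OC[C:2]1=[CH:8][C@H:7]2COC[C@H:3]2[CH2:6][CH2:9]1`.

The step drawn here, read from left to right, is an intramolecular Diels-Alder reaction.

Left side: one open chain, no ring anywhere. Its diene runs C9, C2, C8, C7, and the lone double bond sits between C3 and C6. C9 and C6 are methylene ends, with nothing on them but hydrogen. C2 carries a methylene group capped by the acetate ester. C8 has one hydrogen. C7 and C3 each hold one hydrogen and one end of an ether tether: methylene, oxygen, methylene, linking C7 to C3.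

Right side: one molecule with two rings, a six-membered all-carbon ring and a five-membered ring holding the ether oxygen, sharing one carbon-carbon bond. That shared bond is C7-C3. C7-C8 drops to a single bond, C2-C9 drops to a single bond, C3-C6 drops to a single bond, and C8-C2 rises to a double bond. The product is drawn with a defined configuration at C7 and at C3.

All energies are electronic energies in the gas phase; reaction energies are differences between the reactant and the product, each at its lowest located minimum; the geometries come from B3LYP-D3(BJ)/def2-SVP and stay the same at both levels.

For this step the calculation gives a reaction energy of -38.4 kcal/mol at B3LYP-D3(BJ)/def2-SVP and of -41.9 kcal/mol at ωB97M-V/def2-TZVP: the reaction energy shifts by -3.5 kcal/mol.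

Within the class, over 360 counted steps, the shift has its median at -3.7 kcal/mol; -4.9 kcal/mol to -2.0 kcal/mol holds eight of ten; this step is among those counted and lies inside that span.

For a further step of this class, the estimate of the reaction energy at ωB97M-V/def2-TZVP is the value at B3LYP-D3(BJ)/def2-SVP less 3.7 kcal/mol, with a margin of 1.7 kcal/mol, that span's farthest reach from its median; what the margin covers is the shift's spread among the counted steps, not the error of either level.

On this step: -38.4 kcal/mol less 3.7 kcal/mol gives -42.1 kcal/mol, against -41.9 kcal/mol at ωB97M-V/def2-TZVP; the difference, 0.2 kcal/mol, is inside the margin.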